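How far along its path does the saddle point of this step lie, and where does that place stand among the steps of its class?

At the reactant end of the path, before any bond has started to change, there are two molecules, a diazo compound and an alkyne that carries bromine, and the reaction as drawn takes them to one product: `Clc1ccc([CH:3]=[N+:5]=[N-:9])cc1.C[C:8]#[C:1]Br>>C[C:8]1=[C:1](Br)[C@@H:3](c2ccc(Cl)cc2)[N:5]=[N:9]1`. As drawn, from left to right, this step is a 1,3-dipolar cycloaddition of a diazo compound to an alkyne.

Start with the diazo compound. Its carbon, C3, carries one hydrogen and a phenyl ring with chlorine at the para position. C3 is double-bonded to N5, and N5 is double-bonded to the terminal nitrogen, N9. The drawing puts a formal positive charge on N5 and a formal negative charge on N9.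

Now the alkyne. C1 and C8 are joined by a triple bond, and each of them bears one group: bromine stands on C1 and a methyl group on C8. Neither alkyne carbon carries hydrogen, and the two ends of the triple bond differ.

Two bonds form in this step. C3-C1 joins the diazo carbon to the alkyne carbon that bears bromine, and N9-C8 joins the terminal nitrogen to the alkyne carbon that bears the methyl group. C3-N5 drops to a single bond. C1-C8 drops from a triple to a double bond. N5 and N9 are drawn with a double bond between them on both sides of the arrow, and the product as drawn has no formal charges on them. Every atom of the two reactants ends up in the product.

The product is a ring that runs from C3 through C1, C8, N9 and N5 back to C3. Its C3 is now a saturated carbon with four different neighbours: hydrogen, the chlorinated phenyl ring, C1 and N5. C1 keeps its bromine and C8 keeps its methyl group, and these two carbons are the ends of the ring's carbon-carbon double bond.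

At the saddle point, the reacting atoms C3, N5, N9, C8 and C1 form a ring of five atoms, three from the diazo compound and two from the alkyne. The two bonds to watch along the path are C3-C1 and N9-C8.

At B3LYP-D3(BJ)/def2-SVP in the gas phase: electronic energies, counted from the complex of the two partners; a bond's progress is the share made of its change in Wiberg bond order between the path's two ends. 18.6 kcal/mol is the barrier, -47.3 kcal/mol the reaction energy. The saddle point has C3-C1 at 2.28 Å (bond order 0.27) and N9-C8 at 2.35 Å (bond order 0.23). The 233 steps of its class, computed alike, have a median of 27% for how far the two forming bonds have come at the saddle point, and eight of ten lie between 23% and 30%; here it is 24% on the mean: this step lies at the lower edge of that span. These steps split at their median reaction energy, -44.0 kcal/mol: the more downhill half has its saddle points at a median of 25%, the other half at 28%: in this class the bonds have come less far at the saddle points of the more downhill steps; this step is of the more downhill half. Three classes computed alike, in the order of their median reaction energies, each with that median and with the median of how far the bonds have come at its saddle points: this step's class, 233 steps: -44.0 kcal/mol, 27%; a transfer of two hydrogens from an amine borane to an imine, 36 steps: -19.1 kcal/mol, 38%; a 1,3-dipolar cycloaddition of nitrous oxide to an alkene, 71 steps: +0.9 kcal/mol, 42%. At the more reliable ωB97M-V/def2-TZVP the median reaction energy for the 1,3-dipolar cycloaddition of nitrous oxide to an alkene would be about -5 kcal/mol in place of +0.9 kcal/mol, so over half of the steps counted for it are downhill, not uphill.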